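Take the reaction `CC[C@H:9]1[O:5][C:7](=O)[C:8]1(C)C>>CC[CH:9]=[O:5].C[C:8](C)=[C:7]=O` and name its bonds: C8-C9 breaks, O5-C7 breaks, C8-C7 rises to a double bond, and C9-O5 rises to a double bond. Does any bond form between atoms that start apart? None does: each pair that ends up doubly bonded is already joined in the reactant.

What are you looking at on the left? `CC[C@H:9]1[O:5][C:7](=O)[C:8]1(C)C` is a lactone, a four-membered ring that runs C9, O5, C7, C8 and back to C9. C9 carries an ethyl group and one hydrogen. C7 is the carbonyl carbon, with its oxygen outside the ring. C8 carries two methyl groups and no hydrogen.

Now walk round that ring. C8-C9 and O5-C7 stand opposite each other, so the ring is cut straight across into two fragments. Where do the atoms go? C9 and O5 leave as `CC[CH:9]=[O:5]`, which is propanal, and C8 and C7 leave as `C[C:8](C)=[C:7]=O`, which is dimethylketene. Do the substituents take part? As drawn, they simply ride along: the ethyl group stays on C9 and the methyl groups stay on C8. The carbonyl oxygen stays on C7, and that double bond is drawn on both sides of the arrow.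

Count the neighbours and you can check the bookkeeping. C7 goes from three neighbours to two, C8 and C9 go from four to three, and O5 goes from two to one. Two single bonds are lost and two double bonds appear in their place, all in the same step. C9 is the stereocentre of the reactant; in the product it is the aldehyde carbon, and the stereocentre is gone.

So what does it cost to reach the saddle point between the ring and the two fragments?

No structure was relaxed in a solvent: each number there rests on single points at the gas-phase geometries and is set against the gas phase; energies are electronic, at B3LYP-D3(BJ)/def2-SVP, the barrier counted from the minimum at the reactant end of the path; 0.5 kcal/mol or less counts as about the same. For this cleavage the calculation finds a barrier of 55.6 kcal/mol in the gas phase. With the conductor-like model, acetonitrile raises the barrier by 0.9 kcal/mol; toluene raises it by 0.6 kcal/mol. With SMD, acetonitrile raises the barrier by 1.1 kcal/mol; toluene raises it by 0.6 kcal/mol. The conductor-like model and SMD lie within 0.5 kcal/mol of each other in the barrier, for each solvent. By charge is meant the IAO charge. The labelled atoms are the ring atoms of the reactant as drawn, C9 with its ethyl group, O5, the carbonyl carbon C7 and C8 with its methyl groups; at them C8-C9 and O5-C7 break, C8-C7 rises to a double bond and C9-O5 rises to a double bond. At the transition state the labelled atoms bear 0.19 e more charge, signs aside, than at the reactant end of the path. Of every 100 steps computed alike whose labelled atoms bear over 0.10 e more charge, signs aside, at the transition state, acetonitrile in the conductor-like model lowers the barrier in 64, leaves it about the same in 20 and raises it in 16: this step is one of the 16 with the higher barrier; in SMD acetonitrile raises this step's barrier.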